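`COc1ccccc1[C:6]#[N+:4][O-:8].O=C[C:1](Cl)=[CH2:5]`

I start with the ring of the reacting atoms at the transition state. It has five atoms: C6, N4, O8, C1 and C5. Here is the reaction as drawn: `COc1ccccc1[C:6]#[N+:4][O-:8].O=C[C:1](Cl)=[CH2:5]>>COc1ccccc1[C:6]1=[N:4][O:8][C@@:1](Cl)(C=O)[CH2:5]1`. As drawn, from left to right, this step is a 1,3-dipolar cycloaddition of a nitrile oxide to an alkene.

I read the left side. C6 is bonded to a benzene ring with a methoxy group on the neighbouring ring carbon. C6 is triply bonded to N4, N4 carries a positive formal charge, and O8 carries a negative one. In the partner, C1 bears chlorine and a formyl group, and C5 is a methylene end. C1 and C5 share a double bond.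

Now the right side. C6-C5 forms and O8-C1 forms, so a ring closes. C5-C1 drops to a single bond. C6-N4 is drawn double on this side.

The transition state is s-cis: the non-reacting carbonyl group on C1 has its oxygen on the same side of its bond to C1 as the double bond C5-C1. The saddle point and the minima on both sides were optimised at B3LYP-D3(BJ)/def2-SVP. Every other level here is a single point on those structures.

So I have three open questions. How high is the barrier? What is the reaction energy? How far do these two numbers differ from level to level?

I begin at the geometry's own level. The level is B3LYP-D3(BJ)/def2-SVP in the gas phase, the energies are given in electronic energy and a barrier is counted from the separated molecules, unless something else is named. The calculation gives a 4.8 kcal/mol barrier in electronic energy above the separated molecules at B3LYP-D3(BJ)/def2-SVP in the gas phase. Beside it stands a -43.7 kcal/mol reaction energy in electronic energy between the separate, relaxed molecules of the two sides at B3LYP-D3(BJ)/def2-SVP in the gas phase.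

Next I take a single point on the same structures. It gives a 4.7 kcal/mol barrier in electronic energy above the separated molecules at PBE0-D3(BJ)/def2-SVP//B3LYP-D3(BJ)/def2-SVP in the gas phase. With it comes a -49.7 kcal/mol reaction energy in electronic energy between the separate, relaxed molecules of the two sides at PBE0-D3(BJ)/def2-SVP//B3LYP-D3(BJ)/def2-SVP in the gas phase. From B3LYP-D3(BJ)/def2-SVP to PBE0-D3(BJ)/def2-SVP//B3LYP-D3(BJ)/def2-SVP the barrier, counted from the separated molecules, moves by 0.1 kcal/mol: the two values count as about the same; both barriers are in electronic energy in the gas phase.

I keep that name and change the basis set. Here I find a 7.0 kcal/mol barrier in electronic energy above the separated molecules at PBE0-D3(BJ)/def2-TZVP//B3LYP-D3(BJ)/def2-SVP in the gas phase. The two sides of the step stand apart by a -46.5 kcal/mol reaction energy in electronic energy between the separate, relaxed molecules of the two sides at PBE0-D3(BJ)/def2-TZVP//B3LYP-D3(BJ)/def2-SVP in the gas phase. From B3LYP-D3(BJ)/def2-SVP to PBE0-D3(BJ)/def2-TZVP//B3LYP-D3(BJ)/def2-SVP the barrier, counted from the separated molecules, rises by 2.2 kcal/mol; both barriers are in electronic energy in the gas phase.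

Now I change the name. This single point yields a 10.9 kcal/mol barrier in electronic energy above the separated molecules at M06-2X/6-311+G(d,p)//B3LYP-D3(BJ)/def2-SVP in the gas phase. Its companion is a -49.2 kcal/mol reaction energy in electronic energy between the separate, relaxed molecules of the two sides at M06-2X/6-311+G(d,p)//B3LYP-D3(BJ)/def2-SVP in the gas phase. From B3LYP-D3(BJ)/def2-SVP to M06-2X/6-311+G(d,p)//B3LYP-D3(BJ)/def2-SVP the barrier, counted from the separated molecules, rises by 6.1 kcal/mol; both barriers are in electronic energy in the gas phase.

Then the other basis set. I note a 13.1 kcal/mol barrier in electronic energy above the separated molecules at M06-2X/def2-TZVP//B3LYP-D3(BJ)/def2-SVP in the gas phase. I note as well a -45.5 kcal/mol reaction energy in electronic energy between the separate, relaxed molecules of the two sides at M06-2X/def2-TZVP//B3LYP-D3(BJ)/def2-SVP in the gas phase. From B3LYP-D3(BJ)/def2-SVP to M06-2X/def2-TZVP//B3LYP-D3(BJ)/def2-SVP the barrier, counted from the separated molecules, rises by 8.3 kcal/mol; both barriers are in electronic energy in the gas phase.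

One level remains. The computed step has a 10.7 kcal/mol barrier in electronic energy above the separated molecules at ωB97X-D/6-311+G(d,p)//B3LYP-D3(BJ)/def2-SVP in the gas phase. It also has a -47.1 kcal/mol reaction energy in electronic energy between the separate, relaxed molecules of the two sides at ωB97X-D/6-311+G(d,p)//B3LYP-D3(BJ)/def2-SVP in the gas phase. From B3LYP-D3(BJ)/def2-SVP to ωB97X-D/6-311+G(d,p)//B3LYP-D3(BJ)/def2-SVP the barrier, counted from the separated molecules, rises by 5.9 kcal/mol; both barriers are in electronic energy in the gas phase.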